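`O=C[C@]1(F)C[C@H:4]2[CH:5]=[CH:6][C@@H:3]1[C:2](=O)[O:9]2`

Look at the two carbons that hold the bridge. C3 carries the lactone carbonyl carbon C2 and stands next to the ring carbon that bears the fluorine and the aldehyde group. C4 carries the ring oxygen O9 and stands next to a plain methylene group. C5 and C6 are the alkene carbons between them. The reaction as drawn is `O=C[C@]1(F)C[C@H:4]2[CH:5]=[CH:6][C@@H:3]1[C:2](=O)[O:9]2>>O=[C:2]=[O:9].O=C[C@]1(F)C[CH:4]=[CH:5][CH:6]=[CH:3]1`.

As drawn, from left to right, this step is a retro-Diels-Alder loss of carbon dioxide from the bicyclic adduct of a 2-pyrone and an alkene.

As drawn, C3-C2 and C4-O9 break. C6-C5 drops to a single bond, C3-C6 and C5-C4 rise to double bonds, and O9-C2 rises to a double bond. What remains is a six-membered ring with two double bonds, still carrying the fluorine and the aldehyde group on one carbon.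

How high should the climb be? The forecaster judged that the fluorine and the aldehyde group would matter little. It reasoned that the weak carbon-oxygen bond and the very stable carbon dioxide should make the loss easier. It still thought of the step as a thermal process.

And where should the step end? The forecaster reasoned that two single bonds would give way to one new double bond in the diene and one in carbon dioxide. It expected extra help from the conjugation of the diene and from opening the bicycle, and it judged the step to be downhill in electronic energy.

The level is ωB97M-V/def2-TZVP//B3LYP-D3(BJ)/def2-SVP in the gas phase, the energies are given in electronic energy and a barrier is counted from the reactant at its lowest located minimum, unless something else is named.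

The climb to the saddle point comes out as a 37.4 kcal/mol barrier at ωB97M-V/def2-TZVP//B3LYP-D3(BJ)/def2-SVP in the gas phase, in electronic energy, above the reactant at its lowest located minimum. The blind forecast of 31.0 kcal/mol for the barrier in electronic energy above the reactant at its lowest located minimum at ωB97M-V/def2-TZVP//B3LYP-D3(BJ)/def2-SVP in the gas phase lies 6.4 kcal/mol under the calculated value.

The count can begin at another point of the path, which gives a 37.4 kcal/mol barrier at ωB97M-V/def2-TZVP//B3LYP-D3(BJ)/def2-SVP in the gas phase, in electronic energy, above the minimum at the reactant end of the path.

The same structures can also be scored by other methods. The barrier in electronic energy above the reactant at its lowest located minimum in the gas phase, always with the saddle point and the minima on both sides as optimised at B3LYP-D3(BJ)/def2-SVP, comes to 30.9 kcal/mol at B3LYP-D3(BJ)/def2-SVP, 28.2 kcal/mol at B3LYP-D3(BJ)/def2-TZVP, 38.0 kcal/mol at ωB97X-D/def2-SVP, 35.6 kcal/mol at ωB97X-D/def2-TZVP and 37.4 kcal/mol at ωB97M-V/def2-TZVP.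

Now the method that made the geometries serves as the reference. For the same functional with its second basis set, set against B3LYP-D3(BJ)/def2-SVP, B3LYP-D3(BJ)/def2-TZVP//B3LYP-D3(BJ)/def2-SVP lowers the barrier, counted from the reactant at its lowest located minimum, by 2.7 kcal/mol; both barriers are in electronic energy in the gas phase. For the other functional, set against B3LYP-D3(BJ)/def2-SVP, ωB97X-D/def2-SVP//B3LYP-D3(BJ)/def2-SVP raises the barrier, counted from the reactant at its lowest located minimum, by 7.1 kcal/mol; both barriers are in electronic energy in the gas phase. With that functional's second basis set, set against B3LYP-D3(BJ)/def2-SVP, ωB97X-D/def2-TZVP//B3LYP-D3(BJ)/def2-SVP raises the barrier, counted from the reactant at its lowest located minimum, by 4.7 kcal/mol; both barriers are in electronic energy in the gas phase.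

Solvent comes last, with two solvents and two continuum models for each. In the first solvent, going from the gas phase to a conductor-like polarizable continuum model of acetonitrile at B3LYP-D3(BJ)/def2-SVP, in electronic energy, lowers the barrier, counted from the reactant at its lowest located minimum, by 1.8 kcal/mol. With its second model, going from the gas phase to the SMD (solvation model based on density) continuum model of acetonitrile at B3LYP-D3(BJ)/def2-SVP, in electronic energy, lowers the barrier, counted from the reactant at its lowest located minimum, by 1.6 kcal/mol. In the other solvent, going from the gas phase to a conductor-like polarizable continuum model of toluene at B3LYP-D3(BJ)/def2-SVP, in electronic energy, moves the barrier, counted from the reactant at its lowest located minimum, by 0.9 kcal/mol: the two values count as about the same. Under that solvent's second model, going from the gas phase to the SMD (solvation model based on density) continuum model of toluene at B3LYP-D3(BJ)/def2-SVP, in electronic energy, moves the barrier, counted from the reactant at its lowest located minimum, by 0.8 kcal/mol: the two values count as about the same.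

The step ends with a reaction energy of -8.1 kcal/mol at ωB97M-V/def2-TZVP//B3LYP-D3(BJ)/def2-SVP in the gas phase, in electronic energy, between the minima at the two ends of the path. The geometries' own method gives a reaction energy of -11.0 kcal/mol at B3LYP-D3(BJ)/def2-SVP in the gas phase, in electronic energy, between the minima at the two ends of the path. The separated molecules show a reaction energy of -4.1 kcal/mol at ωB97M-V/def2-TZVP//B3LYP-D3(BJ)/def2-SVP in the gas phase, in electronic energy, between the separate, relaxed molecules of the two sides. The blind forecast of -14.0 kcal/mol for the reaction energy in electronic energy between the separate, relaxed molecules of the two sides at ωB97M-V/def2-TZVP//B3LYP-D3(BJ)/def2-SVP in the gas phase lies 9.9 kcal/mol under the calculated value.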